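As drawn in `CC(C)[C:8]1=[C:9](C)[C@@H:6]2CC[C@H:5]1[C:1]2=[O:7]>>CC(C)[C:8]1=[CH:5]CC[CH:6]=[C:9]1C.[C-:1]#[O+:7]`, the carbonyl carbon C1 stands as a one-atom bridge between C5 and C6, and each of these two bridgehead carbons carries one hydrogen. C5 is bonded to C8, which bears the isopropyl group; C6 is bonded to C9, which bears the methyl group. C8 and C9 share the ring double bond, and a chain of two methylene groups closes the six-membered ring through C5 and C6.

The step drawn here, read from left to right, is a cheletropic loss of carbon monoxide from a cyclic ketone to a diene.

Reading the two sides against each other, C5-C1 and C6-C1 break, and C1 leaves with O7 as carbon monoxide. Within the six-membered ring, C5-C8 and C9-C6 each rise to a double bond, while C8-C9 drops to a single bond. C1-O7 is drawn double on the left and triple on the right.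

How high is the saddle point of this step above the reactant, and what separates the two sides in energy? What does each of these numbers come to at each level of theory? The saddle point and the minima on both sides were optimised at B3LYP-D3(BJ)/def2-SVP; the other two levels discussed here are single points on those geometries. Barriers are counted from the reactant at its lowest located minimum; unless something else is named they are given in electronic energy, in the gas phase, at B3LYP-D3(BJ)/def2-SVP.

For the loss of carbon monoxide, the calculation finds a barrier in electronic energy above the reactant at its lowest located minimum at B3LYP-D3(BJ)/def2-SVP in the gas phase that comes to 36.8 kcal/mol. Between the two sides lies a 13.9 kcal/mol reaction energy in electronic energy between the separate, relaxed molecules of the two sides at B3LYP-D3(BJ)/def2-SVP in the gas phase.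

The next level keeps the basis set of the optimisation. Its single point carries a barrier in electronic energy above the reactant at its lowest located minimum at B3LYP/def2-SVP//B3LYP-D3(BJ)/def2-SVP in the gas phase that comes to 38.1 kcal/mol. For the two sides, the same level has a 9.9 kcal/mol reaction energy in electronic energy between the separate, relaxed molecules of the two sides at B3LYP/def2-SVP//B3LYP-D3(BJ)/def2-SVP in the gas phase. Set against B3LYP-D3(BJ)/def2-SVP, B3LYP/def2-SVP//B3LYP-D3(BJ)/def2-SVP raises the barrier, counted from the reactant at its lowest located minimum, by 1.3 kcal/mol, both in electronic energy in the gas phase.

The remaining level changes the basis set alone. Its single point carries a barrier in electronic energy above the reactant at its lowest located minimum at B3LYP-D3(BJ)/def2-TZVP//B3LYP-D3(BJ)/def2-SVP in the gas phase that comes to 34.3 kcal/mol. For the two sides, the same level has an 8.2 kcal/mol reaction energy in electronic energy between the separate, relaxed molecules of the two sides at B3LYP-D3(BJ)/def2-TZVP//B3LYP-D3(BJ)/def2-SVP in the gas phase. Set against B3LYP-D3(BJ)/def2-SVP, B3LYP-D3(BJ)/def2-TZVP//B3LYP-D3(BJ)/def2-SVP lowers the barrier, counted from the reactant at its lowest located minimum, by 2.5 kcal/mol, both in electronic energy in the gas phase.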